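In `[CH:8]#[N+:6][CH2-:3].Fc1cccc([C:4]#[CH:2])c1>>Fc1cccc([C:4]2=[CH:2][CH2:3][N:6]=[CH:8]2)c1`, a benzene ring sits on C4, with a fluorine meta to the alkyne, and the neighbouring alkyne carbon C2 carries a hydrogen. On the other reactant, C3 is a methylene end bound to N6, and C8 is a methine carbon joined to N6 by a triple bond.

The step drawn here, read from left to right, is a 1,3-dipolar cycloaddition of a nitrile ylide to an alkyne.

Partner A is `[CH:8]#[N+:6][CH2-:3]`, which bears C3, N6 and C8, and partner B is `[CH:2]#[C:4]c1cccc(F)c1`, which bears C2 and C4.

Which bonds have to change? Two bonds form, C3-C2 and C8-C4, and nothing on the drawing breaks. C4-C2 and N6-C8 are drawn triple on the left and double on the right. The product contains a five-membered ring.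

What might one expect from these structures? The forecaster reasoned that the dipole was high in energy and very reactive. It reasoned that the free-energy cost would come chiefly from bringing two molecules together and freezing their motions. The forecaster pictured C3 as the nucleophilic end of the dipole, attacking the terminal carbon C2, though that polarity is probably mistaken: in a simple nitrile ylide the nucleophilic end is usually the nitrile carbon, here C8. It concluded that C3-C2 would be the shorter bond and the one further along, and that C8-C4 would stay longer at the aryl-bearing carbon.

How far apart are the new bonding partners at the saddle point? The optimised structure has 2.53 Å for C8-C4 and 2.38 Å for C3-C2 at the transition state. On the first of these distances, C8-C4, the forecast of 2.60 Å for C8-C4 came out 0.07 Å too long, which counts as a hit. The forecast of 2.22 Å for C3-C2 came out 0.16 Å too short. For scale, the finished ring has C8-C4 measuring 1.48 Å at the product end of the path and C3-C2 measuring 1.50 Å.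

Distances alone leave open how much bonding has developed, and that question needs a definition. The charges are IAO charges and the bond orders are of Wiberg's kind, in the IAO basis, at B3LYP-D3(BJ)/def2-SVP. How far has each new bond come? C8-C4 has made 16% of its change in bond order at the transition state, and C3-C2 has made 23% of its change in bond order. The blind forecast that C3-C2 would be further along than C8-C4 at the transition state has the numbers leaning in its favour: they put C3-C2 ahead, though not by enough on every measure for a firm call. The same structure has a synchronicity of 0.82 at the transition state. Inside the two partners, the calculation finds an N6-C3 bond order of 1.46 at the transition state and a C4-C2 bond order of 2.60.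

Where between reactant and product does this point lie? The saddle point is early, and the path has a single stage.

The next question concerns height. For the energies, barriers are counted from the separated molecules; unless something else is named they are given in free energy (low modes after Grimme, 1 atm), in the gas phase, at ωB97M-V/def2-TZVP//B3LYP-D3(BJ)/def2-SVP. To reach the saddle point, the two molecules must pass a barrier of 21.5 kcal/mol in free energy (low modes after Grimme, 1 atm) above the separated molecules at ωB97M-V/def2-TZVP//B3LYP-D3(BJ)/def2-SVP in the gas phase. The blind forecast of 17.0 kcal/mol for the barrier in free energy (low modes after Grimme, 1 atm) above the separated molecules at ωB97M-V/def2-TZVP//B3LYP-D3(BJ)/def2-SVP in the gas phase came out 4.5 kcal/mol too low.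

What does it cost, in electronic energy, to bend each partner into shape, and what comes back once they interact? The 10.1 kcal/mol of electronic energy to distort partner A, the 6.5 kcal/mol of electronic energy to distort partner B and the electronic interaction energy of -10.0 kcal/mol between them add up to the barrier of 6.6 kcal/mol in electronic energy above the separated molecules at B3LYP-D3(BJ)/def2-SVP in the gas phase.

Where does the step end? The ring closure arrives at a reaction energy of -75.9 kcal/mol in free energy (low modes after Grimme, 1 atm) between the separate, relaxed molecules of the two sides at ωB97M-V/def2-TZVP//B3LYP-D3(BJ)/def2-SVP in the gas phase.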